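In the diene `C[C:2](=[CH2:5])[C:7](F)=[CH2:9]`, the inner carbon C2 carries a methyl group and the inner carbon C7 carries a fluorine, while the two ends, C5 and C9, are bare methylene carbons. C5 is bonded to C2, and C9 is bonded to C7. In the aldehyde `Fc1c(F)c(F)c(C[CH:4]=[O:6])c(F)c1F`, the carbonyl carbon C4 is double-bonded to O6 and also holds a methylene group that links it to the pentafluorophenyl ring.

The two molecules can join in two ways, and each way has two named paths. Path 2 is drawn as `C[C:2](=[CH2:5])[C:7](F)=[CH2:9].Fc1c(F)c(F)c(C[CH:4]=[O:6])c(F)c1F>>C[C:2]1=[C:7](F)[CH2:9][O:6][C@@H:4](Cc2c(F)c(F)c(F)c(F)c2F)[CH2:5]1`. Here C5-C4 and C9-O6 form. Path 1 makes these same two bonds. Path 4 is drawn as `C[C:2](=[CH2:5])[C:7](F)=[CH2:9].Fc1c(F)c(F)c(C[CH:4]=[O:6])c(F)c1F>>C[C:2]1=[C:7](F)[CH2:9][C@@H:4](Cc2c(F)c(F)c(F)c(F)c2F)[O:6][CH2:5]1`. Here C9-C4 and C5-O6 form, and path 3 makes this same pair. For each way of joining, the products of the two paths were computed as mirror images, with opposite configurations at C4, but that choice is arbitrary, since each path gives both enantiomers. On every path C2-C7 rises to a double bond, while C5-C2, C7-C9 and C4-O6 each drop to a single bond. At the transition state the reacting atoms form a ring of six atoms. That transition state is endo on paths 1 and 3 and exo on paths 2 and 4.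

The forecaster reasoned that C4 would be the electrophilic end of the carbonyl group. Attack of C4 on C9 should leave positive charge on C7 and C5, where the fluorine could stabilise it through a lone pair. Attack of C4 on C5 should leave the charge on C2 and the bare C9, and O6 would then have to approach C9 and suffer lone-pair repulsion from the fluorine. The forecaster expected that paths 3 and 4 would lie below paths 1 and 2 on both counts. The forecaster reasoned that the pentafluorophenyl ring would lean over the diene in the endo arrangement and gain attractive contact with it. The forecaster expected that each endo path would lie slightly below its exo partner, path 3 below path 4 and path 1 below path 2.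

Unless the sentence names something else, read every energy as electronic energy at ωB97M-V/def2-TZVP on geometries from B3LYP-D3(BJ)/def2-SVP in the gas phase and every barrier as measured from the separated molecules. The blind forecast that the barriers would rise in the order path 3, path 4, path 1 and path 2 holds as far as the calculation tells them apart: in rising order of the barrier in electronic energy above the separated molecules at ωB97M-V/def2-TZVP//B3LYP-D3(BJ)/def2-SVP in the gas phase: path 3, 23.8 kcal/mol, and path 4, 24.6 kcal/mol, about the same; path 1, 27.1 kcal/mol; path 2, 28.7 kcal/mol.

Each transition state can now be read bond by bond. The bond orders are of Wiberg's kind, in the IAO basis, at B3LYP-D3(BJ)/def2-SVP. Path 2 has 2.05 Å for C5-C4 and 2.05 Å for C9-O6 at the transition state of path 2. In the calculation, C5-C4 has covered 48% of the way to its product bond order, and C9-O6 has covered 36% of the way to its product bond order. Path 1 shows 1.99 Å for C5-C4 and 2.10 Å for C9-O6 at the transition state of path 1. Here C5-C4 has covered 50% of the way to its product bond order, and C9-O6 has covered 33% of the way to its product bond order. The optimised structure on path 4 has 2.01 Å for C9-C4 and 2.08 Å for C5-O6 at the transition state of path 4. Its bond orders give this: C9-C4 has covered 51% of the way to its product bond order, and C5-O6 has covered 33% of the way to its product bond order. Path 3 comes with 2.01 Å for C9-C4 and 2.09 Å for C5-O6 at the transition state of path 3. On this path, C9-C4 has covered 49% of the way to its product bond order, and C5-O6 has covered 33% of the way to its product bond order.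

Paths 3 and 4 share their pair of new bonds, and their barriers come first in the comparison. The barrier in electronic energy above the separated molecules at ωB97M-V/def2-TZVP//B3LYP-D3(BJ)/def2-SVP in the gas phase of path 4 and that of path 3 lie 0.8 kcal/mol apart, which counts as about the same, and path 3 and path 4 lie too close to name a winner. Now path 1 beside path 3. The barrier in electronic energy above the separated molecules at ωB97M-V/def2-TZVP//B3LYP-D3(BJ)/def2-SVP in the gas phase of path 1 lies 3.3 kcal/mol above that of path 3. The whole series spans a range of 4.9 kcal/mol between the lowest and the highest value of the barrier in electronic energy above the separated molecules at ωB97M-V/def2-TZVP//B3LYP-D3(BJ)/def2-SVP in the gas phase in the series.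

The next question concerns the two new bonds within a single transition state. For the pair C9-C4 and C5-O6, at the transition state of path 3, C5-O6 is less advanced than C9-C4, and at the transition state of path 4, C5-O6 is less advanced than C9-C4. For the pair C5-C4 and C9-O6, C5-C4 is further along than C9-O6 at the transition state of path 1. As for the place of the saddle point along the path, the transition state is central in all four paths.

A second set of barriers comes from the geometry calculation itself. Path 2 has a 22.4 kcal/mol barrier in electronic energy above the separated molecules at B3LYP-D3(BJ)/def2-SVP in the gas phase on path 2. Path 1 has a 21.0 kcal/mol barrier in electronic energy above the separated molecules at B3LYP-D3(BJ)/def2-SVP in the gas phase on path 1. Path 4 has an 18.0 kcal/mol barrier in electronic energy above the separated molecules at B3LYP-D3(BJ)/def2-SVP in the gas phase on path 4. Path 3 has a 17.1 kcal/mol barrier in electronic energy above the separated molecules at B3LYP-D3(BJ)/def2-SVP in the gas phase on path 3.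

Last come the products, each a ring closed through one new carbon-carbon bond and one new carbon-oxygen bond. Path 2 ends with a reaction energy of -28.3 kcal/mol in electronic energy between the separate, relaxed molecules of the two sides at ωB97M-V/def2-TZVP//B3LYP-D3(BJ)/def2-SVP in the gas phase on path 2. Path 1 ends with a reaction energy of -28.3 kcal/mol in electronic energy between the separate, relaxed molecules of the two sides at ωB97M-V/def2-TZVP//B3LYP-D3(BJ)/def2-SVP in the gas phase on path 1. Path 4 ends with a reaction energy of -29.1 kcal/mol in electronic energy between the separate, relaxed molecules of the two sides at ωB97M-V/def2-TZVP//B3LYP-D3(BJ)/def2-SVP in the gas phase on path 4. Path 3 ends with a reaction energy of -29.6 kcal/mol in electronic energy between the separate, relaxed molecules of the two sides at ωB97M-V/def2-TZVP//B3LYP-D3(BJ)/def2-SVP in the gas phase on path 3. The gap between the mirror-image products of these last two paths can only come from the conformers computed.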